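Read the drawing first. The starting material `N#CC[C@:8]1(c2ccccc2)[CH2:3][C:5](=O)[O:4]1` is a four-membered lactone. Its ring runs through C8, C3, C5 and O4. C8 carries the phenyl group and a cyanomethyl arm, and it is bonded to the ring oxygen O4 and to C3. C3 is a plain methylene between C8 and C5. C5 is the carbonyl carbon of the ester, joined to C3 and O4. The cyano group stands one carbon away from C8, at the end of the arm, and it appears in neither list of changing bonds. The phenyl ring stays as drawn on both sides, and no formal charge is drawn anywhere.

This ring has two pairs of opposite bonds, and each pair gives a way to fall apart. Cutting C3-C5 and C8-O4 gives the loss of carbon dioxide: `N#CC[C@:8]1(c2ccccc2)[CH2:3][C:5](=O)[O:4]1>>N#CC[C:8](c1ccccc1)=[CH2:3].O=[C:5]=[O:4]`. That leaves the alkene `[CH2:3]=[C:8](CC#N)c1ccccc1` beside `O=[C:5]=[O:4]`, with C3-C8 rising to a double bond and O4-C5 rising to a double bond. The opposite pair, C3-C8 and O4-C5, gives the loss of a ketene: `N#CC[C@:8]1(c2ccccc2)[CH2:3][C:5](=O)[O:4]1>>N#CC[C:8](c1ccccc1)=[O:4].O=[C:5]=[CH2:3]`. There C3-C5 rises to a double bond in `C=C=O`, and C8-O4 rises to a double bond in the ketone `N#CCC(=O)c1ccccc1`. What one path cuts, the other keeps as a double bond.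

The forecaster reasoned that the phenyl group on C8 would spread out a positive charge growing there as C8-O4 broke. It expected no such help on the ketene path, since charge there would fall on the bare methylene C3 or the acyl carbon C5. The forecaster judged that carbon dioxide would be a much more stable fragment than ketene. The forecaster expected that the carbon dioxide path would have the lower barrier, with the gap coming mainly from those two factors.

What follows is electronic energy at ωB97M-V/def2-TZVP on geometries from B3LYP-D3(BJ)/def2-SVP in the gas phase wherever nothing else is named, with each barrier counted from the reactant at its lowest located minimum. The blind forecast that the loss of carbon dioxide path would have the lower barrier holds: the barrier in electronic energy above the reactant at its lowest located minimum at ωB97M-V/def2-TZVP//B3LYP-D3(BJ)/def2-SVP in the gas phase on the loss of a ketene path, 57.0 kcal/mol, is higher than that on the loss of carbon dioxide path, 40.3 kcal/mol. As for the size of the gap, the blind forecast of 10.0 kcal/mol for the gap by which the loss of carbon dioxide path would lie below the other, both barriers taken in electronic energy above the reactant at its lowest located minimum at ωB97M-V/def2-TZVP//B3LYP-D3(BJ)/def2-SVP in the gas phase, came out 6.7 kcal/mol too small.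

Now the transition states, one at a time, beginning with the loss of carbon dioxide. The bond orders are of Wiberg's kind, in the IAO basis, at B3LYP-D3(BJ)/def2-SVP. Start at the ring oxygen, with the bond that holds it to the phenyl-bearing carbon: C8-O4 has made 84% of its change in bond order at the transition state of the loss of carbon dioxide path. The other breaking bond sits on the opposite side of the ring, between the methylene and the carbonyl carbon: C3-C5 has made 30% of its change in bond order. Averaged over the pair, the picture is this: the two breaking bonds have made 57% of their change in bond order on average. That structure has a synchronicity of 0.53 at the transition state of the loss of carbon dioxide path.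

The ketene path gets the same inspection. Here the bond to look at joins the phenyl-bearing carbon to the methylene: C3-C8 has made 69% of its change in bond order at the transition state of the loss of a ketene path. The remaining bond is the one at the ring oxygen: O4-C5 has made 49% of its change in bond order. For the pair, the two breaking bonds have made 59% of their change in bond order on average. This structure has a synchronicity of 0.83 at the transition state of the loss of a ketene path.

Now the two paths side by side on energy. The loss of carbon dioxide path is favoured over the loss of a ketene path, of the paths computed: the barrier in electronic energy above the reactant at its lowest located minimum at ωB97M-V/def2-TZVP//B3LYP-D3(BJ)/def2-SVP in the gas phase of the loss of a ketene path lies 16.7 kcal/mol above that of the loss of carbon dioxide path. The products can be set beside each other as well: the reaction energy in electronic energy between the separate, relaxed molecules of the two sides at ωB97M-V/def2-TZVP//B3LYP-D3(BJ)/def2-SVP in the gas phase on the loss of carbon dioxide path, -7.8 kcal/mol, is lower than that on the loss of a ketene path, 28.2 kcal/mol.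

What sets the two transition states apart? On overall progress, the mean share of their change in bond order that the two breaking bonds have made at the transition state of the loss of carbon dioxide path, 57%, and that at the transition state of the loss of a ketene path, 59%, are about the same. On how evenly the two breaking bonds go, the synchronicity at the transition state of the loss of carbon dioxide path, 0.53, is smaller than that at the transition state of the loss of a ketene path, 0.83. Within the pair on the carbon dioxide side, at the transition state of the loss of carbon dioxide path, C8-O4 is further along than C3-C5. As for the place of each saddle point along its path, the transition state is central in both paths.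

The method behind the geometries gives its own pair of barriers: the barrier in electronic energy above the reactant at its lowest located minimum at B3LYP-D3(BJ)/def2-SVP in the gas phase on the loss of a ketene path, 50.2 kcal/mol, is higher than that on the loss of carbon dioxide path, 33.1 kcal/mol.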